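`CC[C@@H]1[C@@H](C)[C@:5]2(C)[N:8]=[CH:6][C@H:9]1[N:3]=[N:2]2`

C5 in `CC[C@@H]1[C@@H](C)[C@:5]2(C)[N:8]=[CH:6][C@H:9]1[N:3]=[N:2]2` carries a methyl group, and the ring carbon next to it bears a second methyl group. C9 carries a hydrogen, and the ring carbon next to it bears the ethyl group. C5 and C9 are the two bridgeheads, and three bridges of two atoms each run between them: N2 and N3, N8 and C6, and the pair of carbons with those alkyl groups. C5-N2 breaks and N3-C9 breaks, so the nitrogen bridge leaves as `[N:3]#[N:2]`. N2-N3 rises to a triple bond. In the ring that stays, C5-N8 rises to a double bond, C9-C6 rises to a double bond, and C6-N8 drops to a single bond.

How high is the climb to the saddle point of this step? And when a chemist quotes that climb, which number is meant: which kind of energy, counted from which starting point?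

Throughout, the level is ωB97M-V/def2-TZVP//B3LYP-D3(BJ)/def2-SVP in the gas phase and the energies are given in electronic energy, unless something else is named; a barrier is counted from the reactant at its lowest located minimum. The loss of the nitrogen bridge from this bicycle comes with a barrier in electronic energy above the reactant at its lowest located minimum at ωB97M-V/def2-TZVP//B3LYP-D3(BJ)/def2-SVP in the gas phase that comes to 10.9 kcal/mol.

What happens to that figure once vibrations enter? Zero-point energy is the vibrational energy that a molecule keeps even in its lowest quantum state. Put that term in and the step has a barrier in electronic energy with zero-point energy above the reactant at its lowest located minimum at ωB97M-V/def2-TZVP//B3LYP-D3(BJ)/def2-SVP in the gas phase that comes to 9.0 kcal/mol. Going from electronic energy to electronic energy with zero-point energy at B3LYP-D3(BJ)/def2-SVP in the gas phase lowers the barrier, counted from the reactant at its lowest located minimum, by 1.9 kcal/mol.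

Next comes enthalpy, where the calculation places a barrier in enthalpy above the reactant at its lowest located minimum at ωB97M-V/def2-TZVP//B3LYP-D3(BJ)/def2-SVP in the gas phase that comes to 9.2 kcal/mol. Going from electronic energy to enthalpy at B3LYP-D3(BJ)/def2-SVP in the gas phase lowers the barrier, counted from the reactant at its lowest located minimum, by 1.6 kcal/mol.

And free energy? The harmonic treatment yields a barrier in free energy (harmonic, 1 atm) above the reactant at its lowest located minimum at ωB97M-V/def2-TZVP//B3LYP-D3(BJ)/def2-SVP in the gas phase that comes to 8.5 kcal/mol. Going from electronic energy to free energy (harmonic, 1 atm) at B3LYP-D3(BJ)/def2-SVP in the gas phase lowers the barrier, counted from the reactant at its lowest located minimum, by 2.3 kcal/mol.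

Does the handling of the low modes move it? With those modes treated after Grimme, the step has a barrier in free energy (low modes after Grimme, 1 atm) above the reactant at its lowest located minimum at ωB97M-V/def2-TZVP//B3LYP-D3(BJ)/def2-SVP in the gas phase that comes to 8.6 kcal/mol. Going from electronic energy to free energy (low modes after Grimme, 1 atm) at B3LYP-D3(BJ)/def2-SVP in the gas phase lowers the barrier, counted from the reactant at its lowest located minimum, by 2.2 kcal/mol.

The standard state is the next choice. Here the harmonic treatment yields a barrier in free energy (harmonic, 1 M) above the reactant at its lowest located minimum at ωB97M-V/def2-TZVP//B3LYP-D3(BJ)/def2-SVP in the gas phase that comes to 8.5 kcal/mol, and the Grimme treatment yields a barrier in free energy (low modes after Grimme, 1 M) above the reactant at its lowest located minimum at ωB97M-V/def2-TZVP//B3LYP-D3(BJ)/def2-SVP in the gas phase that comes to 8.6 kcal/mol.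

So far every count has started from the reactant at its lowest located minimum. The path itself has a minimum at its reactant end, and a count can start there too. Measured from that end of the path, the step has a barrier in electronic energy above the minimum at the reactant end of the path at ωB97M-V/def2-TZVP//B3LYP-D3(BJ)/def2-SVP in the gas phase that comes to 10.6 kcal/mol.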